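In `[CH:1]#[N+:6][O-:9]`, C1 carries a single hydrogen and is bound by a triple bond to N6, which has a positive formal charge; N6 in turn carries O9, which has a negative formal charge. In `O=C1C=C(Br)C(=O)[CH:7]=[CH:2]1`, a six-membered ring holds two carbonyl groups opposite each other, and C7 and C2 are the two ring carbons of an unsubstituted double bond. Each of them carries one hydrogen, and each is bound to a carbonyl carbon. The bromine sits on the other ring double bond, on the carbon next to the carbonyl group that flanks C7. The carbonyl carbon on C2 has a ring carbon with a hydrogen as its other neighbour.

The drawn product is `O=C1C=C(Br)C(=O)[C@H:7]2[CH:1]=[N:6][O:9][C@@H:2]12`. It keeps the six-membered ring, with the bromine and its double bond in place, and carries a new five-membered ring fused to it. Read in sequence, the atoms of that new ring are C1, N6, O9, C2 and C7. The step drawn here, read from left to right, is a 1,3-dipolar cycloaddition of a nitrile oxide to an alkene.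

Two bonds form, C1-C7 and O9-C2. C1-N6 is drawn triple on the left and double on the right, and C7-C2 is drawn double on the left and single on the right. N6-O9 is drawn single on both sides.

For the numbers that now come, the level is B3LYP-D3(BJ)/def2-SVP in the gas phase, the energies are given in electronic energy and a barrier is counted from the complex of the two partners, unless something else is named. Bond orders are Wiberg bond orders in the IAO basis. The atoms to look at along the path are C1 and C7, and O9 and C2, the pairs joined in the product. 4% of the way along the stretch of the path in which the bonds change, the electronic energy at B3LYP-D3(BJ)/def2-SVP in the gas phase lies 7.0 kcal/mol above the complex of the two partners; C1-C7 measures 2.57 Å (bond order 0.06), O9-C2 measures 2.57 Å (0.06).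

Where does the transition state lie? The transition state lies at 36% of the stretch of the path in which the bonds change. How high does it stand? The climb comes out as a barrier that comes to 13.8 kcal/mol above the complex of the two partners, in electronic energy at B3LYP-D3(BJ)/def2-SVP in the gas phase. Beside it stands a barrier that comes to 16.6 kcal/mol above the complex of the two partners, in electronic energy at ωB97M-V/def2-TZVP//B3LYP-D3(BJ)/def2-SVP in the gas phase. How far have the bond changes come at the transition state? Judged by how far the bond changes have come at the transition state, 29% on average (under 40% early, over 60% late), the transition state is early; the per cent of the stretch says where it lies on the way, which is another measure. The path runs in one stage.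

On the product side of the barrier, the bonds to read are again C1-C7 and O9-C2. 76% of the way along the stretch of the path in which the bonds change, the electronic energy at B3LYP-D3(BJ)/def2-SVP in the gas phase lies 7.0 kcal/mol below the complex of the two partners; C1-C7 measures 1.60 Å (bond order 0.88), O9-C2 measures 1.95 Å (0.62). From the point at 76% of that stretch the energy has 18.9 kcal/mol yet to fall to the minimum at the product end of the path. The step closes with a reaction energy that comes to -25.9 kcal/mol between the minima at the two ends of the path, in electronic energy at B3LYP-D3(BJ)/def2-SVP in the gas phase. On the same geometries the more reliable ωB97M-V/def2-TZVP gives this step a reaction energy of -34.8 kcal/mol.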